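The bonds to be made in `O=[C:7]=[C:5](F)F.COC[C:3]#[C:6]C>>COC[C:3]1=[C:6](C)[C:5](F)(F)[C:7]1=O` are C5-C6 and C7-C3. No bond is broken outright in the drawing. As drawn, from left to right, this step is a [2+2] cycloaddition of a ketene with an alkyne to a cyclobutenone. In the ketene `O=[C:7]=[C:5](F)F`, C7 carries the oxygen atom and is double-bonded to C5, and C5 bears the two fluorine atoms. In the alkyne `COC[C:3]#[C:6]C`, C3 and C6 are joined by a triple bond; C3 bears a methoxymethyl group and C6 a methyl group. The cyclobutenone `COC[C:3]1=[C:6](C)[C:5](F)(F)[C:7]1=O` contains a four-membered ring with a carbonyl group and one carbon-carbon double bond. Read around that ring, the labels run C3, C6, C5, C7 and back to C3. The ketene supplies C5 and C7 to the ring, and the alkyne supplies C3 and C6, with two ring atoms coming from each partner. C7 keeps its oxygen as the carbonyl carbon, and C5 keeps both fluorine atoms as a saturated ring carbon. C3 holds the methoxymethyl group next to the carbonyl carbon, and C6 holds the methyl group next to C5. In the drawing, C5-C7 drops to a single bond, and C3-C6 goes from triple to double. The structures fix these connections; they leave open the course of the reaction between its two ends.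

Throughout, unless something else is named, an energy here is an electronic energy at B3LYP-D3(BJ)/def2-SVP in the gas phase and a barrier is counted from the complex of the two partners. For the description of the bonds, the bond orders are of Wiberg's kind, in the IAO basis and the charges are IAO charges. Where does the transition state lie? The transition state comes at 16% of the stretch of the path in which the bonds change. The pairs to look at there are C7-C3 and C5-C6, the two contacts between the partners: once 16% of the stretch of the path in which the bonds change lies behind, the electronic energy at B3LYP-D3(BJ)/def2-SVP in the gas phase has come to 5.0 kcal/mol above the complex of the two partners; C5-C6 measures 2.81 Å (bond order 0.07), C7-C3 measures 1.96 Å (0.34). The calculation finds a barrier that comes to 5.0 kcal/mol above the complex of the two partners, in electronic energy at B3LYP-D3(BJ)/def2-SVP in the gas phase. Beside it stands a barrier that comes to 7.4 kcal/mol above the complex of the two partners, in electronic energy at ωB97M-V/def2-TZVP//B3LYP-D3(BJ)/def2-SVP in the gas phase. Early or late is judged here by the bond orders: on average the two forming bonds have come 20% of their way at the transition state (early under 40%, late over 60%), which makes it early; the place on the way, in per cent of the stretch, is a second measure.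

Do C5-C6 and C7-C3 change together, or one after the other? Along the path C5-C6 lags behind C7-C3. Counted along the path, C7-C3 reaches half of its change at 21% of the stretch of the path in which the bonds change, and C5-C6 reaches half of its change at 67% of that stretch. The path runs in two stages through a single transition state, with no minimum between them. The atoms to look at now are C5 and C6, the difluorinated carbon and the carbon bearing the methyl group. Once 74% of the stretch of the path in which the bonds change lies behind, the electronic energy at B3LYP-D3(BJ)/def2-SVP in the gas phase has come to 11.3 kcal/mol below the complex of the two partners; C5-C6 measures 2.10 Å (bond order 0.59), C7-C3 measures 1.51 Å (0.90). The point at 74% of that stretch is not the path's end: its energy stands 59.5 kcal/mol above the minimum at the product end of the path. The step as a whole carries a -70.8 kcal/mol reaction energy between the minima at the two ends of the path, in electronic energy at B3LYP-D3(BJ)/def2-SVP in the gas phase.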